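`c1ccc([C:4]2=[N:5][C@H:8](c3ccccc3)[CH2:6]2)cc1`

A: A phenyl group sits on C4 and a second phenyl group on C8, which also bears one hydrogen. C6 is a methylene carbon, bonded to C4 and to C8, and N5 bears no hydrogen. The ring of the reactant has four atoms. Neither structure carries a formal charge. The step as drawn is `c1ccc([C:4]2=[N:5][C@H:8](c3ccccc3)[CH2:6]2)cc1>>c1ccc([C:4](/[N:5]=[CH:8]/c2ccccc2)=[CH2:6])cc1`.

B: Which bonds change?

A: C6-C8 breaks, and the ring is lost. C4-N5 drops to a single bond. N5-C8 rises to a double bond. C6-C4 rises to a double bond.

B: So the right-hand side is an open chain?

A: Yes. It runs from the methylene carbon C6 through C4, which keeps its phenyl group, and through N5 to C8, which keeps its phenyl group and its hydrogen. C8 is a stereocentre on the left and carries a double bond on the right, so that centre is gone.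

B: What do we call this step?

A: The step drawn here, read from left to right, is a four-electron ring opening of a 1-azetine.

B: On what footing do the numbers stand?

A: Barriers are counted from the minimum at the reactant end of the path; unless something else is named they are given in electronic energy, in the gas phase, at B3LYP-D3(BJ)/def2-SVP. Also, the charges are IAO charges and the bond orders are of Wiberg's kind, in the IAO basis.

B: Take C6-C8. How long is it on the climb, and at what energy?

A: 26% into the stretch of the path in which the bonds change, the electronic energy at B3LYP-D3(BJ)/def2-SVP in the gas phase stands at 24.7 kcal/mol above the minimum at the reactant end of the path; C6-C8 is 2.00 Å long (bond order 0.71).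

B: Where does the transition state lie?

A: The transition state comes at 37% of the stretch of the path in which the bonds change. Judged by how far the bond changes have come, the transition state is central.

B: How high is the barrier there?

A: The calculation gives a barrier in electronic energy above the minimum at the reactant end of the path at B3LYP-D3(BJ)/def2-SVP in the gas phase that comes to 26.8 kcal/mol. Beside that stands a barrier in electronic energy above the minimum at the reactant end of the path at ωB97M-V/def2-TZVP//B3LYP-D3(BJ)/def2-SVP in the gas phase that comes to 30.9 kcal/mol.

B: Where along the stretch does C6-C8 reach the midpoint of its change?

A: C6-C8 is half changed at 40% of the stretch of the path in which the bonds change. Along the path the bonds change in one stage.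

B: And C6-C8 at the far side of the stretch, how long is it, and at what energy?

A: 97% into the stretch of the path in which the bonds change, the electronic energy at B3LYP-D3(BJ)/def2-SVP in the gas phase stands at 7.8 kcal/mol above the minimum at the reactant end of the path; C6-C8 is 2.57 Å long (bond order 0.11). At 97% of that stretch the path is not yet at its end: the energy there lies 16.1 kcal/mol above the minimum at the product end of the path. The step as a whole carries a -8.3 kcal/mol reaction energy in electronic energy between the minima at the two ends of the path at B3LYP-D3(BJ)/def2-SVP in the gas phase.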